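What sits on the reacting atoms of the reaction `[H]/N=C(C)\[C:7](C)=[N:6]/[CH:5]=[C:3](C)C>>[H]/N=C(/C)[C:7]1(C)[N:6]=[CH:5][C:3]1(C)C`? C3 carries two methyl groups and C5 one hydrogen, while N6 links C5 to C7 and carries nothing else. C7 carries a methyl group and a further imine carbon, which has a methyl group of its own and a double bond to a nitrogen bearing one hydrogen. The steps classed with this one are steps that start from one molecule, taken from a public data set and computed anew; they share one pattern of bonds with it: a carbon-carbon bond forms, a carbon-nitrogen single bond becomes a double bond, a carbon-carbon double bond becomes a single bond and a carbon-nitrogen double bond becomes a single bond. In the steps of one class the same bonds change and the same ones share an atom; the members have at most 10 non-hydrogen atoms.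

How are these four atoms linked in the reactant? They form an open chain running C7, N6, C5, C3, with C7-N6 and C3-C5 as its two double bonds and C5-N6 as the single bond between them. C7 and C3 stand at the two ends of the chain.

Which bonds change? The new bond C7-C3 forms between those two ends. C3-C5 drops to a single bond, C7-N6 drops to a single bond, and C5-N6 rises to a double bond.

What shape do the reacting atoms take at the saddle point? In the calculation they form a ring of four atoms there.

What is new in the product? It holds a four-membered ring of C7, N6, C5 and C3, with C5-N6 as the one double bond of that ring. C7 and C3 are now ring neighbours: C7 holds its methyl group and the imine carbon, C3 its two methyl groups, and C5 its hydrogen.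

Barriers from the minimum at the reactant end of the path, in electronic energy, in the gas phase, on geometries optimised at B3LYP-D3(BJ)/def2-SVP. The barrier of this step: 37.8 kcal/mol at B3LYP-D3(BJ)/def2-SVP; 37.6 kcal/mol at ωB97M-V/def2-TZVP; the move, -0.2 kcal/mol. Its class, 289 steps computed alike, has a median of -0.8 kcal/mol for that change, with eight of ten from -3.4 kcal/mol to +0.7 kcal/mol: this step lies inside that span. The class moves by -0.8 kcal/mol in the median, by less than its allowance; on a single step the median may help or not; for a next step of this class computed alike, add the class's median to its barrier at B3LYP-D3(BJ)/def2-SVP and allow 2.6 kcal/mol either way for the barrier at ωB97M-V/def2-TZVP: the sum lay that near in eight of ten or more of the steps counted. If nothing is added, this step's barrier at B3LYP-D3(BJ)/def2-SVP is 0.2 kcal/mol off the one at ωB97M-V/def2-TZVP; the class's median added gives a sum of 37.0 kcal/mol, 0.6 kcal/mol away: within the allowance; for this one step adding the median widens the miss. The 289 steps counted include this step.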